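`C[c:10]1[n:5][n:2][cH:8][n:9][n:11]1.C[C:6](C)=[CH2:7]>>C[C@:10]12[N:5]=[N:2][C@H:8]([N:9]=[N:11]1)[C:6](C)(C)[CH2:7]2`

`C[c:10]1[n:5][n:2][cH:8][n:9][n:11]1.CN(C)C(=O)[C:6](C)=[CH2:7]>>CN(C)C(=O)[C@@:6]1(C)[C@@H:8]2[N:2]=[N:5][C@@:10](C)([N:11]=[N:9]2)[CH2:7]1`

One class holds both reactions shown: taken from left to right as drawn, either one is a Diels-Alder reaction of an azine with an alkene or allene.

One group separates the two: C6 carries two methyl groups in the methyl member, and in the dimethylcarbamoyl member a dimethylcarbamoyl group replaces one of them. Each left-hand side holds two molecules. One is the same in both members: a six-membered ring of C10, N5, N2, C8, N9 and N11, so four nitrogens and two carbons, with a methyl group on C10 and a hydrogen on C8. The other is an alkene, with C7 as its methylene end, double-bonded to C6. Each right-hand side is a single bicyclic molecule: C10 and C8 are the bridgeheads, joined by three two-atom bridges, N5-N2, N11-N9 and C7-C6.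

The bond changes are the same for both members. C10-C7 forms and C8-C6 forms; these are the two new bonds of the right-hand side. C7-C6 drops to a single bond. C10-N5, C10-N11, N2-C8 and N9-C8 drop to single bonds. N5-N2 and N11-N9 rise to double bonds. No connection between atoms is gone. The varied group stands directly on C6, one of the atoms whose bonds change, on both sides. On the left-hand side C6 is an alkene carbon; on the right-hand side it is a ring carbon bonded to C7 and C8 as well as to its methyl group and the varied group.

Only the medium changes; the reaction energies stay electronic and at B3LYP-D3(BJ)/def2-SVP; in the solvent model no structure is relaxed again: reactants and products stand as optimised in the gas phase; right-hand side less left-hand side, taken between the separate, relaxed molecules of the two sides: that is either member's reaction energy; which member has the lower, that is the more negative, reaction energy is said only for differences above 1.0 kcal/mol.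

In the gas phase, -21.1 kcal/mol is computed as the reaction energy of the methyl member, -17.7 kcal/mol as that of the dimethylcarbamoyl member: the methyl member is lower in reaction energy by 3.4 kcal/mol.

In a conductor-like polarizable continuum model of toluene the methyl member shows a reaction energy of -20.7 kcal/mol, the dimethylcarbamoyl member one of -16.8 kcal/mol, so that the methyl member lies 3.9 kcal/mol lower.

The difference, the dimethylcarbamoyl member's reaction energy less the methyl member's, is itself a reaction energy: that of a formal exchange, the dimethylcarbamoyl member's reaction run forwards and the methyl member's run backwards.

From the gas phase to the conductor-like model of toluene, +0.4 kcal/mol is the shift of the methyl member's reaction energy and +0.9 kcal/mol that of the dimethylcarbamoyl member's; that takes the difference from +3.4 kcal/mol to +3.9 kcal/mol: a change of 0.5 kcal/mol.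

From 277 reactions of this class 319 pairs were formed and counted: a reaction energy shifts by 0.9 kcal/mol in the median, a difference by 0.4 kcal/mol (sizes only); eight in ten differences change by 0.7 kcal/mol at most; 233 pairs can be ranked in the gas phase, and in the conductor-like model of toluene the ranking is unchanged in 217, reversed in none and lost, as too close, in 16; this pair was itself counted for the class.

On a further pair from this class, no correction is applied: the difference in the gas phase is taken over in the conductor-like model of toluene, and eight times out of ten that misses by 0.7 kcal/mol or less; the lower member stays the lower in 217 of 233 pairs that can be ranked; for a single reaction energy the median shift is 0.9 kcal/mol: at least twice a difference's 0.4 kcal/mol; the 0.7 kcal/mol reflects how the differences scatter, not how accurate the continuum model is.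

Carried over unchanged, this pair's difference would be off by 0.5 kcal/mol, within the 0.7 kcal/mol allowed; the methyl member stays the lower member, in the gas phase and in the conductor-like model of toluene.

How often such an estimate holds was counted on some computed cases of the class; for further cases it may hold less often.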